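`FC(F)(F)[C:5]1=[C:3](C(F)(F)F)[C@@H:9]2O[C@H:6]1[CH:2]=[CH:4]2>>FC(F)(F)[C:5]#[C:3]C(F)(F)F.o1[cH:9][cH:4][cH:2][cH:6]1`

`FC(F)(F)[C:5]1=[C:3](C(F)(F)F)[C@@:9]2(c3ccc(Br)cc3)O[C@@H:6]1[CH:2]=[CH:4]2>>FC(F)(F)[C:5]#[C:3]C(F)(F)F.Brc1ccc(-[c:9]2o[cH:6][cH:2][cH:4]2)cc1`

As drawn, from left to right, either reaction is a retro-Diels-Alder loss of an alkyne from a 7-oxanorbornadiene to a furan.

One change separates the two structures: C9 carries a hydrogen atom in the hydrogen member and a 4-bromophenyl ring in the 4-bromophenyl member. Everything else in the drawing is shared, so what comes next is written once for both.

Each reactant is a bicycle: a six-membered carbon ring spanned by one oxygen bridge. The bridgehead carbons are C9 and C6, both bonded to that oxygen, and C6 carries a hydrogen atom. Two carbon bridges run between them. One is C4 and C2, joined by a double bond. The other is C3 and C5, also joined by a double bond, and each of these two atoms bears a trifluoromethyl group.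

Two bonds break: C9-C3 and C6-C5. No bond forms between atoms that were apart. In the drawn product ring, C9-C4 rises to a double bond, C2-C6 rises to a double bond, and C4-C2 drops to a single bond. C5-C3 is drawn triple in the product.

The changed group sits directly on C9, a reacting atom that loses a bond, and it stays on C9 throughout. The products are an alkyne with a trifluoromethyl group at each end and a furan. In the hydrogen member that furan has no substituent; in the 4-bromophenyl member it has the 4-bromophenyl ring on C9, next to the ring oxygen.

Every barrier below is computed at B3LYP-D3(BJ)/def2-SVP in the gas phase; which barrier is the lower is said only for gaps over 1.0 kcal/mol; a barrier means, for both members, the height above the reactant at its lowest located minimum; no structure is optimised anew for the other kind of energy: geometries and harmonic frequencies are those of B3LYP-D3(BJ)/def2-SVP; for the free energies every molecule counts as an ideal gas at 1 atm and 298.15 K.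

In electronic energy, the hydrogen member has a barrier of 32.3 kcal/mol and the 4-bromophenyl member one of 28.4 kcal/mol, a gap of 3.9 kcal/mol with the 4-bromophenyl member as the lower.

The hydrogen member's barrier stands at 29.6 kcal/mol and the 4-bromophenyl member's at 25.7 kcal/mol in free energy; the 4-bromophenyl member's is the lower by 3.9 kcal/mol.

The barriers move by -2.7 kcal/mol for the hydrogen member and by -2.7 kcal/mol for the 4-bromophenyl member between electronic energy and free energy; the gap, the 4-bromophenyl member's barrier less the hydrogen member's, stays at -3.9 kcal/mol: unchanged to the tenth.

Among 202 counted pairs that 157 reactions of the class form, the same change of the kind of energy moves a barrier by 3.7 kcal/mol in the median and a pair's gap by 0.2 kcal/mol, sizes without sign; eight of ten gaps move by 0.5 kcal/mol or less; 95 of the pairs have a gap that is called in electronic energy: in free energy the order is kept in 82 of these, turned round in none and too close to call in 13; the count takes in this pair too.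

Where a further pair of the class comes in, what the gap is in electronic energy serves as the estimate in free energy, and eight of ten stay within 0.5 kcal/mol of that; against a gap's 0.2 kcal/mol, a barrier's own median move is 3.7 kcal/mol: twice as much or more; how true the harmonic treatment is lies outside these numbers.

The gap of this pair moves by 0.0 kcal/mol, which lies within the 0.5 kcal/mol that covers eight cases of ten; the pair's order holds: the 4-bromophenyl member has the lower barrier in electronic energy and in free energy.

How often such an estimate holds was counted on some computed cases of the class; for further cases it may hold less often.

Outside that comparison, on the same geometries, the more reliable ωB97M-V/def2-TZVP gives electronic barriers of 37.9 kcal/mol for the hydrogen member and 35.6 kcal/mol for the 4-bromophenyl member.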